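What happens, atom by atom, when these two molecules meet?

Start with the groups at the reacting atoms in `Br[C:8]#[N+:7][O-:4].O=C[C:6](Cl)=[CH2:3]>>O=C[C@:6]1(Cl)[C:8](Br)=[N:7][O:4][CH2:3]1`: C8 bears a bromine, C6 bears a chlorine and a formyl group, and C3 is a methylene end. As drawn, from left to right, this step is a 1,3-dipolar cycloaddition of a nitrile oxide to an alkene. In the nitrile oxide `[O-:4][N+:7]#[C:8]Br`, C8 is triple-bonded to N7, which carries a formal positive charge, and O4 on N7 carries a formal negative charge. In the alkene `[CH2:3]=[C:6](Cl)C=O`, C6 is double-bonded to C3. C8-C6 forms and O4-C3 forms, which closes a ring of five atoms: C6, C8, N7, O4 and C3. C6-C3 drops to a single bond, and C8-N7 is drawn as a double bond in `O=C[C@@:6]1(Cl)[CH2:3][O:4][N:7]=[C:8]1Br`, where neither N7 nor O4 carries a formal charge. C6 is now a stereocentre, drawn with one configuration.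

The geometries are those optimised in the gas phase, and a solvent model enters by single-point energies on them; the zero of every barrier is the separated molecules; one level serves throughout, B3LYP-D3(BJ)/def2-SVP, and the energies are electronic. For this step a barrier of 6.4 kcal/mol in the gas phase stands beside one of 8.1 kcal/mol in a conductor-like polarizable continuum model of acetonitrile, a shift of +1.7 kcal/mol with the change of medium. Across the 1,540 steps counted in this class, the shift of the barrier has +1.6 kcal/mol as its median and +0.8 kcal/mol to +3.0 kcal/mol as the span of eight in ten; this step, itself counted, lies within that span. When a further step of the class is taken up, its barrier in the gas phase plus 1.6 kcal/mol stands for the one in the conductor-like model of acetonitrile; the margin that goes with the estimate is 1.4 kcal/mol (so far does the span reach from its median); the margin is on the shift alone, not on how true the continuum model is; the margin of this class is larger than half of its median shift (1.4 kcal/mol against 1.6 kcal/mol): in eight of ten counted steps the barrier shifts the same way, by +0.8 kcal/mol at one end and +3.0 kcal/mol at the other. On the present step 6.4 kcal/mol plus 1.6 kcal/mol comes out at 8.0 kcal/mol, beside 8.1 kcal/mol computed in the conductor-like model of acetonitrile; the two lie 0.1 kcal/mol apart, inside the margin; without the 1.6 kcal/mol of the rule the gap is 1.7 kcal/mol.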